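Here is the step as drawn: `O=C(N1CCOCC1)N(c1[c:8]c(O)cc(c1)Cc1ccccc1)C[CH:7]=[CH2:2]>>C1N(C(=O)N2CCOCC2)c2[c:8](c(cc(c2)Cc2ccccc2)O)[CH2:2][CH:7]1`. C8 is the aryl carbon that carries no hydrogen in the reactant. One ring neighbour of C8 bears the hydroxyl group, and the other bears the nitrogen. That nitrogen holds the allyl group and a carbonyl group, which in turn carries a morpholine ring. The benzyl group stands on the ring carbon opposite C8. In the allyl group, C2 is the terminal methylene carbon and C7 is its double-bonded neighbour, with one hydrogen; C7 is joined to another methylene attached to the nitrogen. The reaction is a six-membered ring closure by an aryl radical on an allyl group. C2-C8 is the new bond, and it closes the ring. C2-C7 becomes single. In the product, C7 carries one hydrogen and the unpaired electron.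

How far apart are C2 and C8 at the saddle point, and how much has C2-C7 stretched there? The calculation shows C2-C8 at 2.33 Å at the transition state, with C2-C7 measuring 1.35 Å in the transition state. The two alkene carbons show C2-C7 of length 1.32 Å at the path's reactant end. The closed ring has C2-C8 of length 1.51 Å in the path's last minimum and C2-C7 at 1.49 Å in the path's last minimum.

How high is the barrier to this closure, and where does the step finish? For the energies that come next, the scale is gas-phase electronic energy, from the starting minimum. The source of both energies and geometries is a neural network potential, OrbMol v2. The climb comes out as a 3.9 kcal/mol barrier. For the whole step, the calculation reports a reaction energy that comes to -39.9 kcal/mol between the minima at either end. The path was traced from one starting conformer. The potential was fitted to ωB97M-V in def2-TZVPD.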